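In `[CH:5]#[N+:7][NH-:8].COC(=O)O[C:9]1=[CH:4]CCCC1>>COC(=O)O[C@:9]12CCCC[C@H:4]1[NH:8][N:7]=[CH:5]2`, two bonds have to be made, C5-C9 and N8-C4. C9-C4, drawn double in the alkene, drops to a single bond. C5-N7, drawn as a triple bond in the nitrile imine, stands as a double bond in the product. No bond is drawn as broken outright. C5, N7, N8, C4 and C9 then make up a ring of five atoms, fused at C4-C9 to the six-membered carbocycle, and the methyl carbonate group stays on C9.

As drawn, from left to right, this step is a 1,3-dipolar cycloaddition of a nitrile imine to an alkene.

How high does the saddle point stand, and which of several correct numbers is meant when one speaks of the barrier? How far does each kind of energy move that number, and what does the choice of standard state do to it?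

Energies are given in electronic energy at ωB97M-V/def2-TZVP//B3LYP-D3(BJ)/def2-SVP in the gas phase and a barrier is counted from the separated molecules, unless something else is named. On this convention the calculation gives the step an 11.2 kcal/mol barrier above the separated molecules, in electronic energy at ωB97M-V/def2-TZVP//B3LYP-D3(BJ)/def2-SVP in the gas phase. Zero-point energy is the next term, and with it the step carries a 12.7 kcal/mol barrier above the separated molecules, in electronic energy with zero-point energy at ωB97M-V/def2-TZVP//B3LYP-D3(BJ)/def2-SVP in the gas phase. Enthalpy is the following kind, and there the calculation has an 11.9 kcal/mol barrier above the separated molecules, in enthalpy at ωB97M-V/def2-TZVP//B3LYP-D3(BJ)/def2-SVP in the gas phase. Counted as a shift, the barrier, counted from the separated molecules, moves by 0.7 kcal/mol when enthalpy takes the place of electronic energy at B3LYP-D3(BJ)/def2-SVP in the gas phase: the two values count as about the same.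

Free energy comes next, and the harmonic treatment yields a 25.3 kcal/mol barrier above the separated molecules, in free energy (harmonic, 1 atm) at ωB97M-V/def2-TZVP//B3LYP-D3(BJ)/def2-SVP in the gas phase. Counted the same way, the barrier, counted from the separated molecules, rises by 14.1 kcal/mol when free energy (harmonic, 1 atm) takes the place of electronic energy at B3LYP-D3(BJ)/def2-SVP in the gas phase. Treating the low modes after Grimme brings a 25.2 kcal/mol barrier above the separated molecules, in free energy (low modes after Grimme, 1 atm) at ωB97M-V/def2-TZVP//B3LYP-D3(BJ)/def2-SVP in the gas phase.

The standard state of a free energy for dissolved species is the reference concentration at which each species is taken to be present. With harmonic modes and that reference on the molar scale, the step carries a 23.4 kcal/mol barrier above the separated molecules, in free energy (harmonic, 1 M) at ωB97M-V/def2-TZVP//B3LYP-D3(BJ)/def2-SVP in the gas phase. With the low modes after Grimme on the same scale, the calculation arrives at a 23.3 kcal/mol barrier above the separated molecules, in free energy (low modes after Grimme, 1 M) at ωB97M-V/def2-TZVP//B3LYP-D3(BJ)/def2-SVP in the gas phase.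

Where does the step lead, once C5-C9 and N8-C4 stand? The step has a reaction energy that comes to -54.6 kcal/mol between the minima at the two ends of the path, in electronic energy at ωB97M-V/def2-TZVP//B3LYP-D3(BJ)/def2-SVP in the gas phase. The same path has a reaction energy that comes to -46.9 kcal/mol between the minima at the two ends of the path, in electronic energy at B3LYP-D3(BJ)/def2-SVP in the gas phase.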